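At the reactant end of the path, before any bond has started to change, the step stands as drawn: `C/[CH:3]=[CH:2]/C(=[OH+])[C:7](C(F)(F)F)=[CH2:5]>>C[C@@H:3]1[CH2:5][C+:7](C(F)(F)F)C(O)=[CH:2]1`.

As drawn, from left to right, this step is a Nazarov cyclisation.

What is the molecule at this end? The reactant `[CH2:5]=[C:7](C(=[OH+])/[CH:2]=[CH:3]/C)C(F)(F)F` is a ketone protonated on its oxygen, and the formal positive charge stands on that oxygen. The central carbon carries no atom label. It is drawn double-bonded to the oxygen and single-bonded to C2 and to C7. Each of these two neighbours belongs to a carbon-carbon double bond: C2 is joined to C3, and C7 is joined to C5. The chain of five carbons therefore runs C3, C2, central carbon, C7, C5.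

Which groups stand on the atoms that react? C3 carries a methyl group and one hydrogen. C2 carries one hydrogen, and across the C2-C3 double bond the methyl group and the central carbon are drawn trans. C5 is a methylene end with two hydrogens. C7 has no hydrogen and carries the trifluoromethyl group, which therefore stands next to C5 and also on a neighbour of the central carbon.

Which bonds change? The two outer carbons of the chain, C3 and C5, are joined: C5-C3 forms, and it is the one new bond of the step. C5-C7 drops to a single bond. C2-C3 drops to a single bond as well. No bond breaks in the drawn structures. The central carbon becomes double-bonded to C2, and its bond to oxygen is drawn single, which leaves a hydroxyl group.

What stands at the product end? The product `C[C@H:3]1[CH:2]=C(O)[C+:7](C(F)(F)F)[CH2:5]1` is a five-membered carbocycle with a hydroxyl group on one ring carbon and the formal positive charge on another. Read around the ring from C3, the atoms are C3, C5, C7, the hydroxyl-bearing carbon and C2. C3 still carries its methyl group and hydrogen and is now a stereocentre, drawn as one configuration. C5 is a ring methylene between C3 and C7. C7 still carries the trifluoromethyl group and now bears the formal positive charge, which stood on oxygen in the reactant. C2 keeps its hydrogen.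

A bond's progress is the share made of its change in Wiberg bond order from end to end of the path; the energies, electronic, in the gas phase, at B3LYP-D3(BJ)/def2-SVP, count from the minimum at the reactant end of the path. 21.1 kcal/mol is the barrier, +4.9 kcal/mol the reaction energy. At the saddle point C5-C3 measures 2.02 Å (bond order 0.48). There the forming bond has come 47% of its way; in its class, 48 steps computed alike, the median is 43% and eight of ten lie between 32% and 51%: this step lies inside that span. Cut in two at their median reaction energy, -4.2 kcal/mol, these steps part so: the half with the lower reaction energies has its saddle points at a median of 36%, the other half at 48%: in this class the bonds have come less far at the saddle points of the steps with the lower reaction energies; this step is of the half with the higher reaction energies. Three classes, computed alike and ordered by their median reaction energies, each with that median and, behind it, the median of how far the bonds have come at its saddle points: 153 steps of the kind a 1,3-dipolar cycloaddition of an azide to an alkyne: -66.5 kcal/mol, 22%; 75 steps of the kind a transfer of two hydrogens from formic acid to an imine, drawn as one step: -19.4 kcal/mol, 50%; this step's own class, 48 steps: -4.2 kcal/mol, 43%. On a next step of this step's class allow for 11 points to either side of the class's median: eight of ten or more of its steps lie within that; less far the lower that next step's reaction energy.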